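Which bonds of this ring are lost, and where does each labelled atom end up, when the step is read from left to right?

Start with the groups on and next to the reacting atoms, keeping the labelled reaction in view: `CC(C)(C)[C:4]1=[C:9](C(=O)C(F)(F)F)[C:6](=[O:1])[C:10](=[O:3])[O:7]1>>CC(C)(C)[C:4]([C:9](C(=O)C(F)(F)F)=[C:6]=[O:1])=[O:7].[C-:10]#[O+:3]`. As drawn, from left to right, this step is a loss of carbon monoxide from a furan-2,3-dione to an alpha-oxoketene.

On the left stands one molecule, a five-membered ring of four carbons and one oxygen. C4 carries a tert-butyl group, is bonded to the ring oxygen O7, and has a double bond to C9. C9 carries a trifluoroacetyl group and is bonded to C6. C6 and C10 are the two ring carbonyl carbons, with O1 on C6 and O3 on C10. These two carbons are bonded to each other, and C10 is also bonded to O7.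

On the right stand two molecules. One is an open chain: C4 carries the tert-butyl group and O7 as a ketone carbonyl, C9 carries the trifluoroacetyl group, and C6 with O1 makes up the ketene end. The other is carbon monoxide, made of C10 and O3, drawn with a triple bond and formal charges.

Two bonds break, O7-C10 and C10-C6, and both are at C10. The drawing shows no bond between atoms that were unbonded on the left. O7-C4 rises to a double bond. C6-C9 rises to a double bond. C9-C4 drops to a single bond. On the right, O7 is a carbonyl oxygen with C4 as its one partner, and C6 has two neighbours, C9 and O1, with a double bond to each.

Reaction energies are differences between the separate, relaxed molecules of the two sides; both levels are run on one set of geometries, from B3LYP-D3(BJ)/def2-SVP; all energies are electronic energies in the gas phase. This step's reaction energy reads 16.5 kcal/mol at B3LYP/def2-SVP and 19.7 kcal/mol at B3LYP-D3(BJ)/def2-SVP: the reaction energy shifts by +3.2 kcal/mol. Among the 350 steps counted for this class, the shift has a median of +3.0 kcal/mol, eight of ten from +2.6 kcal/mol to +3.2 kcal/mol; among those counted, this step lies at the upper end of that span. On a further step of the class, the reaction energy at B3LYP-D3(BJ)/def2-SVP is estimated as the one at B3LYP/def2-SVP plus 3.0 kcal/mol; 0.4 kcal/mol is the margin, as far as that span reaches from the median; what the margin covers is the shift's spread among the counted steps, not the error of either level. This step by the rule: 16.5 kcal/mol plus 3.0 kcal/mol comes to 19.5 kcal/mol, against 19.7 kcal/mol at B3LYP-D3(BJ)/def2-SVP; the difference, 0.2 kcal/mol, is inside the margin. With the geometries unchanged, a better level, ωB97M-V/def2-TZVP, gives this step a reaction energy of +11.1 kcal/mol.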